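`CC(C)[N+:4](=[CH2:6])[B-:2](F)(F)[CH2:9]/[CH:1]=[CH:7]/C>>CC(C)[N:4]([CH2:6][C@H:7](C)[CH:1]=[CH2:9])[B:2](F)F` is the isopropyl member and `COC[N+:4](=[CH2:6])[B-:2](F)(F)[CH2:9]/[CH:1]=[CH:7]/C>>COC[N:4]([CH2:6][C@H:7](C)[CH:1]=[CH2:9])[B:2](F)F` is the methoxymethyl member. Taken from left to right as drawn, each of the two reactions is a transfer of the allyl group from boron to the imine carbon within the adduct of an allylborane with an imine, over a ring of six, giving an aminoborane.

The single change between the two structures is the group on N4: the isopropyl member carries an isopropyl group there, the methoxymethyl member a methoxymethyl group. On the left-hand side of each reaction stands the adduct, one molecule with a positive formal charge on N4 and a negative formal charge on B2. N4 is double-bonded to the methylene carbon C6 and singly bonded to B2. B2 bears two fluorines and, through C9, a butenyl chain whose double bond lies between C1 and C7. On the right-hand side stands the aminoborane, one molecule with neither formal charge. The bond C7-C6 forms and C9-B2 breaks, so the chain is attached through C7, the carbon bearing the methyl group, and C7 is a stereocentre. N4-C6 drops to a single bond, C7-C1 drops to a single bond, and C1-C9 rises to a double bond, which makes C9 the terminal methylene of a vinyl group on C7. On both sides the changed group stands directly on N4, an atom whose bond to C6 changes. In the methoxymethyl group, the oxygen is one carbon removed from N4.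

For both members the reaction energy is taken between the reactant and the product, each at its lowest located minimum, right-hand side less left-hand side; the reaction energies compared are electronic ones, for the gas phase; at neither level is a structure relaxed again: reactants and products stand as optimised at B3LYP-D3(BJ)/def2-SVP; a difference of 1.0 kcal/mol or less is too close to call; above that, the lower reaction energy is the more negative or less positive one. The isopropyl member's reaction energy at M06-2X/def2-TZVP amounts to -22.9 kcal/mol, the methoxymethyl member's to -29.1 kcal/mol; the difference comes to 6.2 kcal/mol, and the lower value belongs to the methoxymethyl member. At ωB97M-V/def2-TZVP, -23.0 kcal/mol is computed as the reaction energy of the isopropyl member, -29.0 kcal/mol as that of the methoxymethyl member; the two differ by 6.0 kcal/mol, with the methoxymethyl member the lower. Subtracting the isopropyl member's reaction energy from the methoxymethyl member's gives the energy of a formal exchange: the methoxymethyl member's reaction forwards, the isopropyl member's backwards. Putting ωB97M-V/def2-TZVP in place of M06-2X/def2-TZVP shifts the isopropyl member's reaction energy by -0.1 kcal/mol and the methoxymethyl member's by +0.1 kcal/mol; the difference between the two changes by 0.2 kcal/mol, from -6.2 kcal/mol to -6.0 kcal/mol. In this class, where 182 pairs of 134 reactions are counted, 0.2 kcal/mol is the median size of a difference's change, 0.3 kcal/mol that of a reaction energy's shift; in eight pairs out of ten the change is 0.3 kcal/mol or less; of 128 pairs with a lower member at M06-2X/def2-TZVP, that member is still the lower at ωB97M-V/def2-TZVP in 113, the other one in none, and the call is too close in 15; the pairs counted for the class include this pair. For one more pair from the class, take the difference at ωB97M-V/def2-TZVP to be its value at M06-2X/def2-TZVP: within 0.3 kcal/mol of that value eight times out of ten; the lower member stays the lower in 113 of 128 pairs that can be ranked; single reaction energies are shifted more, but less than twice as much: 0.3 kcal/mol against 0.2 kcal/mol in the median; the counts compare one setting with the other and give no verdict on either level. For this pair the rule is off by 0.2 kcal/mol, a miss within the 0.3 kcal/mol that covers eight pairs in ten; the ranking is the same both times: the methoxymethyl member lies lower at M06-2X/def2-TZVP and at ωB97M-V/def2-TZVP.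

How often such an estimate holds was counted on some computed cases of the class; for further cases it may hold less often.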